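Start with what you can read off the drawing. An aryl azide meets propene: `Clc1ccc([N:4]=[N+:2]=[N-:9])cc1.C[CH:8]=[CH2:7]>>C[C@H:8]1[N:4](c2ccc(Cl)cc2)[N:2]=[N:9][CH2:7]1`. What sits on the reacting atoms? The chlorophenyl ring stands on N4, the methyl group stands on C8, and C7 is a plain methylene end. Which bonds change? N4-C8 and N9-C7 form, N4-N2 and C8-C7 each drop to a single bond, and the product carries a ring of five atoms: N4, N2, N9, C7 and C8.

Now make one change. You swap the methyl group on C8 for a trifluoroacetyl group, and the alkene becomes `C=CC(=O)C(F)(F)F`. The azide stays as it is, and the new group stands directly on an atom that gains a bond.

What would you expect from these structures alone? The forecaster thought that propene would get little help from either frontier interaction. It reasoned that the trifluoroacetyl group would sharply lower the vacant orbital of the alkene and polarise the double bond. The forecaster expected the occupied orbital of the azide to donate into that vacant orbital. The forecaster judged that lost conjugation of the carbonyl group would cost some energy, but that the net effect would still favour the trifluoroacetyl member. The forecaster expected that member to have the lower barrier, and it guessed a size for the gap as well.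

Here the level is ωB97M-V/def2-TZVP//B3LYP-D3(BJ)/def2-SVP in the gas phase, energies are told in electronic energy and a barrier is measured from the separated molecules, save where something else is named. The blind forecast that the trifluoroacetyl member would have the lower barrier holds: the barrier in electronic energy above the separated molecules at ωB97M-V/def2-TZVP//B3LYP-D3(BJ)/def2-SVP in the gas phase for the methyl member, 18.9 kcal/mol, is higher than that for the trifluoroacetyl member, 16.5 kcal/mol. How wide is the gap? The barrier in electronic energy above the separated molecules at ωB97M-V/def2-TZVP//B3LYP-D3(BJ)/def2-SVP in the gas phase of the trifluoroacetyl member lies 2.4 kcal/mol below that of the methyl member. The blind forecast of 5.0 kcal/mol for the gap by which the trifluoroacetyl member would lie below the other, both barriers taken in electronic energy above the separated molecules at ωB97M-V/def2-TZVP//B3LYP-D3(BJ)/def2-SVP in the gas phase, came out 2.6 kcal/mol too large.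

Now open up the two transition states, one bond at a time. Bond orders are Wiberg bond orders in the IAO basis, at B3LYP-D3(BJ)/def2-SVP. Take N4-C8, the new bond at the carbon that carries the change. The two members are about the same in the mean share of their change in bond order that the two forming bonds have made and the share of its change in bond order that N4-C8 has made, all at the transition state.

Now N9-C7, the new bond at the methylene end: how far has it come? The share of its change in bond order that N9-C7 has made at the transition state of the trifluoroacetyl member, 48%, is larger than that at the transition state of the methyl member, 39%. Compare the two new bonds inside the trifluoroacetyl member. At the transition state of the trifluoroacetyl member, N9-C7 is further along than N4-C8.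

How evenly do the two new bonds move in each member? The synchronicity at the transition state of the trifluoroacetyl member, 0.76, is smaller than that at the transition state of the methyl member, 0.87. And where on the path do you stand? The transition state is early in both members.

Where does the step end, once the ring is closed? The reaction energy in electronic energy between the separate, relaxed molecules of the two sides at ωB97M-V/def2-TZVP//B3LYP-D3(BJ)/def2-SVP in the gas phase for the methyl member, -31.3 kcal/mol, is lower than that for the trifluoroacetyl member, -26.7 kcal/mol.

One last look: take the barriers at the level of the geometries. The barrier in electronic energy above the separated molecules at B3LYP-D3(BJ)/def2-SVP in the gas phase for the trifluoroacetyl member, 9.2 kcal/mol, is lower than that for the methyl member, 12.6 kcal/mol.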